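The forecaster could see the drawn structures, the bonds that change, the level and the medium; it could see no number from the calculation. A synthetic chemist starts from the same place, with the drawing and a pencil. The step as drawn is `C=[C:1](C)[NH:3]C(=O)O[N:8]=[CH2:6]>>C=[C:1](C)[N:8]1OC(=O)[NH:3][CH2:6]1`.

On the left stands an open chain. N3 carries the isopropenyl group through C1 and is also bonded to a carbonyl carbon. That carbonyl carbon is joined through an oxygen to N8, and N8 is double-bonded to the methylene carbon C6. On the right stands a five-membered ring made of N8, the oxygen, the carbonyl carbon, N3 and C6, with the isopropenyl group now on N8. Every atom of the left side is still there on the right. C6-N3 forms and N8-C1 forms. N3-C1 breaks, and C6-N8 drops to a single bond.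

The forecaster pictured this as a shift of the isopropenyl group from one nitrogen to the other, coupled to a ring closure. It reasoned that such a shift would have no low-energy pericyclic shortcut. C1 would have to sit roughly midway between N3 and N8. The forecaster expected poor overlap for the partial bonds to C1 in that bridging geometry. From these costs the forecaster reasoned its way to a figure for the barrier.

For the geometry, the forecaster expected C6-N3 to be fairly well advanced, since the lone pair on N3 would attack the polarized imine carbon readily once the isopropenyl group had begun to leave. It reasoned that N8-C1 would trail, since trigonal C1 would have to pivot. The forecaster assumed that the bonds would form and break to similar fractional extents, and it concluded that the transition state would sit neither clearly on the reactant side nor on the product side.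

Now to the energies. Unless something else is named, an energy here is an electronic energy at ωB97M-V/def2-TZVP on geometries from B3LYP-D3(BJ)/def2-SVP in the gas phase, and a barrier is counted from the minimum at the reactant end of the path. For the climb out of `C=NOC(=O)NC(=C)C`, the calculation gives a barrier of 72.6 kcal/mol in electronic energy above the minimum at the reactant end of the path at ωB97M-V/def2-TZVP//B3LYP-D3(BJ)/def2-SVP in the gas phase. The blind forecast of 42.0 kcal/mol for the barrier in electronic energy above the minimum at the reactant end of the path at ωB97M-V/def2-TZVP//B3LYP-D3(BJ)/def2-SVP in the gas phase came out 30.6 kcal/mol too low. The other end of the path is the ring `C=C(C)N1CNC(=O)O1`, with a reaction energy of -10.5 kcal/mol in electronic energy between the minima at the two ends of the path at ωB97M-V/def2-TZVP//B3LYP-D3(BJ)/def2-SVP in the gas phase.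

Next comes the geometry at the top of the climb, taking the ring closure on the imine carbon to begin with. The optimised structure has C6-N3 at 1.48 Å at the transition state. The forecast of 1.85 Å for C6-N3 came out 0.37 Å too long. The closed ring has C6-N3 at 1.45 Å at the product end of the path.

The new bond to the isopropenyl carbon is the next one to ask about. The same saddle point has N8-C1 at 2.15 Å at the transition state. The forecast of 2.05 Å for N8-C1 came out 0.10 Å too short, which counts as a hit. In the ring that bond settles at N8-C1 at 1.43 Å at the product end of the path.

That leaves the bond that has to go. It starts from N3-C1 at 1.41 Å at the reactant end of the path and reaches N3-C1 at 1.86 Å at the transition state. N3-C1 at the transition state, 1.86 Å, is shorter than N8-C1, 2.15 Å.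

How far has each bond come at that point? The bond orders are of Wiberg's kind, in the IAO basis and the charges are IAO charges, at B3LYP-D3(BJ)/def2-SVP. The saddle point carries a bond order of 0.92 for C6-N3 at the transition state, a bond order of 0.40 for N8-C1 and a bond order of 0.53 for N3-C1. The old imine link shows a bond order of 1.07 for C6-N8.

The two nitrogens are worth a look as well. The calculation sets a charge of -0.08 e on N8 at the reactant end of the path beside a charge of -0.28 e on N8 at the transition state. For the other nitrogen, the pair is a charge of -0.33 e on N3 at the reactant end of the path and a charge of -0.25 e on N3 at the transition state.

Back to the bonds, counted from one end of the path to the other. C6-N3 has made 93% of its change in bond order. Likewise N8-C1 has made 38% of its change in bond order, and N3-C1 has made 50% of its change in bond order. With C6-N3 so far ahead, the fractional extents lie further apart than the forecaster assumed. As for the sequence, along the path C6-N3 changes before N8-C1, and along the path C6-N3 changes before N3-C1. Seen as a whole, the path runs in two stages through a single transition state, with no minimum between them. The three forming and breaking bonds have made 60% of their change in bond order on average at the transition state. The blind forecast that the transition state would be central does not hold: the transition state is late.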